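Two bonds change in `C(c1ccc(cc1)Cn1cncc1C[N:7]1[C@H](CN(c2ccc(Cl)cc2)C(=O)C1)CCCC)#N.[CH2:9](C=C)[Br:5]>>C=C[CH2:9][N@+:7]1(Cc2cncn2Cc2ccc(C#N)cc2)CC(=O)N(c2ccc(Cl)cc2)C[C@@H]1CCCC.[Br-:5]`: N7-C9 forms and C9-Br5 breaks. As drawn, the step is a halide displacement at carbon by a tertiary amine. The substrate is built on a six-membered ring that holds two nitrogens and a carbonyl group. N7 is the ring nitrogen with three carbon neighbours: the ring methylene next to the carbonyl carbon, the ring carbon that bears the butyl group, and a methylene that links it to a nitrogen-containing ring carrying the cyanobenzyl group. The other ring nitrogen carries the chlorophenyl group. C9 is a methylene that bears Br5 and a vinyl group. In the product, N7 has four carbon neighbours and a formal positive charge, and Br5 is bromide.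

Three questions are open. How long are the two bonds at the saddle point? What bond order does each have there? Which of the two molecules gives electrons, and how large is the barrier?

The allyl bromide has C9-Br5 of length 1.97 Å at the reactant end, and the product has N7-C9 of length 1.51 Å at the path's product end. Between these two pictures, the optimised structure of the saddle point has N7-C9 measuring 1.98 Å and C9-Br5 at 2.61 Å at the transition state. For the bonds themselves, the charges and the Wiberg bond orders stem from GFN2-xTB. The calculation gives N7-C9 with a bond order of 0.37 at the saddle point and C9-Br5 with a bond order of 0.43. As for the electrons, the substrate has given up charge at the transition state, and the allyl bromide has taken up charge at the saddle point.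

Geometries and energies are those of a neural network potential, OrbMol v2. Now the energy: gas-phase free energy (low modes after Grimme, 1 atm and 298 K) is meant, measured from the isolated molecules, where nothing else is named. The step comes with a barrier that comes to 44.9 kcal/mol. The path was followed from a single initial conformer. The potential imitates ωB97M-V/def2-TZVPD.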